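`COC(=O)[CH:1]=[N+:8]=[N-:5].COC[C:3](C)=[S:7]`

The diazo carbon C1 of `COC(=O)[CH:1]=[N+:8]=[N-:5]` carries one hydrogen and a methyl ester group, and it is double-bonded to N8, which carries the formal positive charge; the end nitrogen N5 carries the formal negative charge. In `COC[C:3](C)=[S:7]` the thiocarbonyl carbon C3 carries a methyl group and a methoxymethyl group, and it is double-bonded to S7. The whole reaction as drawn is `COC(=O)[CH:1]=[N+:8]=[N-:5].COC[C:3](C)=[S:7]>>COC[C@@:3]1(C)[N:5]=[N:8][C@@H:1](C(=O)OC)[S:7]1`. As drawn, from left to right, this step is a 1,3-dipolar cycloaddition of a diazo compound to a thiocarbonyl group. Two bonds form: C1-S7 joins the diazo carbon to the sulfur, and N5-C3 joins the end nitrogen to the thiocarbonyl carbon. C1-N8 drops to a single bond, and S7-C3 drops to a single bond. The product `COC[C@@:3]1(C)[N:5]=[N:8][C@@H:1](C(=O)OC)[S:7]1` has a new five-membered ring of C3, N5, N8, C1 and S7, with no formal charges left. C1 now bears its hydrogen, the ester group, N8 and S7; C3 bears its methyl and methoxymethyl groups, N5 and S7, and both carbons are stereocentres as drawn. In this class two molecules meet at the saddle point; its barriers here are measured from the separated molecules, at B3LYP-D3(BJ)/def2-SVP, gas phase, on that level's own geometries and harmonic frequencies. Vibrations keep half a quantum each even at absolute zero: the zero-point energy; its change on the way to the saddle point goes into the barrier. A correction of +1.3 kcal/mol leads from this step's barrier of 4.8 kcal/mol in electronic energy to 6.1 kcal/mol with zero-point energy. 44 of this class's steps give a median correction of +1.4 kcal/mol; their middle four fifths span +1.0 kcal/mol to +1.8 kcal/mol; the step told here lies inside that range. On a further step of the class add 1.4 kcal/mol to the electronic barrier and keep a margin of 0.4 kcal/mol: that held in at least four of five counted steps. Here: 6.2 kcal/mol by the sum, 6.1 kcal/mol by the calculation: 0.1 kcal/mol apart, inside the margin.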